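Student: When this four-membered ring splits into two alkenes, how do I work out what the saddle point looks like and what the step costs?

Which bonds of the ring have to go, and which are kept? That is the question to put to the drawing. The reactant is `C[CH:3]1[CH2:1][C:5](C)(C)[C:6]1(O)O`, a ring of four carbon atoms. C3 bears a methyl group and a hydrogen, C1 is a methylene group, C5 bears two methyl groups, and C6 bears two hydroxyl groups. The products are `C[CH:3]=[C:6](O)O` and `C[C:5](C)=[CH2:1]`. Set the two drawings side by side. C6 and C5 are bonded in the reactant and sit in different molecules in the products, so C6-C5 breaks. The same reading holds for the opposite side of the ring, so C3-C1 breaks. The other two ring bonds are kept. C6-C3 rises to a double bond, and C5-C1 rises to a double bond.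

Two things are open now. The two breaking bonds have different neighbours: one lies between the carbon with the two hydroxyl groups and the carbon with the two methyl groups, the other between the carbon with one methyl group and the methylene carbon. How long is each at the saddle point, and how much bonding is left in each? And does the picture there lie closer to the ring or to the two alkenes?

The saddle point and the energies are the RGD1 data set's: electronic energies at B3LYP-D3/TZVP in the gas phase, each side as the set optimised it, each molecule on its own. The set assigned the saddle point to this reaction with a trained classifier and reports no path followed from it at a DFT level. Bond orders (Wiberg, IAO basis) and IAO charges are ours, at B3LYP-D3(BJ)/def2-SVP on the set's geometries.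

The four reacting atoms form a ring of four atoms at the saddle point. On the lengths, C6-C5 at the transition state, 2.30 Å, is longer than C3-C1, 2.04 Å. On the bonding that remains, the bond order of C6-C5 at the transition state, 0.19, is smaller than that of C3-C1, 0.44. As shares of each bond's change, C6-C5 has made 79% of its change in bond order at the transition state, and C3-C1 has made 56% of its change in bond order. The two kept bonds come next: the optimised structure shows a bond order of 1.09 for C6-C3 and a bond order of 1.22 for C5-C1. As for which side the picture lies closer to, the two breaking bonds have made 67% of their change in bond order on average, and this is a late transition state.

Only now does the question of cost have its place. How high is the climb out of the ring? The calculation finds a barrier above the reactant that comes to 88.1 kcal/mol. How do the two sides compare? Between the ring and the two alkenes stands an 18.5 kcal/mol reaction energy. And for the way back, where the two alkenes join to give the ring, the computed figure is a reverse barrier of 69.6 kcal/mol above the separate products.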